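Which bonds have to be made and which broken in `C/[N+:5]([CH2-:9])=[CH:6]\C#N.FC(F)(F)C(F)(F)[CH:2]=[CH2:8]>>C[N:5]1[CH2:9][CH2:8][C@H:2](C(F)(F)C(F)(F)F)[C@@H:6]1C#N`? The step drawn here, read from left to right, is a 1,3-dipolar cycloaddition of an azomethine ylide to an alkene. Two bonds form, C6-C2 and C9-C8. The double bond C2-C8 of the alkene drops to a single bond, and so does the double bond N5-C6 of the ylide. No bond breaks.

What is the ylide? It is `[CH2-:9]/[N+:5](C)=[CH:6]/C#N`, with a chain of three reacting atoms: C9, N5 and C6. C9 is a methylene end and carries the formal negative charge. N5 carries the formal positive charge and a methyl group, and a double bond joins it to C6. C6 bears one hydrogen and the cyano group.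

What does the alkene bring? In `[CH2:8]=[CH:2]C(F)(F)C(F)(F)F` the two doubly bonded carbons are C2 and C8. C8 is a methylene end with two hydrogens. C2 bears one hydrogen and a pentafluoroethyl group, whose two carbons and five fluorines stand outside the reacting atoms.

Which end meets which? C9, the methylene end of the ylide, meets C8, the methylene end of the alkene. C6, the carbon with the cyano group, meets C2, the carbon with the pentafluoroethyl group. The transition state of this step is endo.

What is new in the product `C[N:5]1[CH2:9][CH2:8][C@H:2](C(F)(F)C(F)(F)F)[C@@H:6]1C#N`? It holds a saturated five-membered ring of one nitrogen and four carbons. N5 bears the methyl group and has no formal charge. The cyano group on C6 and the pentafluoroethyl group on C2 now stand on neighbouring ring carbons, each of which keeps one hydrogen and is drawn as a stereocentre of defined configuration.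

Geometries from B3LYP-D3(BJ)/def2-SVP; on them electronic energies in the gas phase, barriers from the complex of the two partners. The barriers here count from the complex to which the two molecules first bind: at B3LYP-D3(BJ)/def2-SVP it lies 7.7 kcal/mol below them, and from them the barrier would read -5.8 kcal/mol, a negative number. Keep basis-set superposition in mind: with a double-zeta basis, partners that sit close use each other's basis functions, so the complex and the saddle point both come out a few kcal/mol too low relative to the separated molecules.

The barrier of this step: 1.9 kcal/mol at B3LYP-D3(BJ)/def2-SVP; 3.5 kcal/mol at B3LYP-D3(BJ)/def2-TZVP; the move, +1.6 kcal/mol. For that change the class's median is +1.4 kcal/mol over 308 steps computed alike; eight of ten lie between +0.8 kcal/mol and +1.9 kcal/mol; this step lies inside that span. In eight of ten or more of these steps the class's median, added to the barrier at B3LYP-D3(BJ)/def2-SVP, gave the barrier at B3LYP-D3(BJ)/def2-TZVP to within 0.6 kcal/mol: on a next step of the class computed alike allow for that much. For this step the sum is 3.3 kcal/mol and the barrier at B3LYP-D3(BJ)/def2-TZVP 3.5 kcal/mol: 0.2 kcal/mol apart, within the allowance; without the median added the miss is 1.6 kcal/mol; this step is itself among the 308 steps counted.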